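In `[C@H]1(CNC(=O)Oc2ccc(cc2)Br)CCC[N:5]1C(C)C.C[CH2:6][Br:9]>>CC(C)[N@@+:5]1([CH2:6]C)CCC[C@@H]1CNC(=O)Oc1ccc(Br)cc1.[Br-:9]`, the bond N5-C6 forms and the bond C6-Br9 breaks. What happens here is an SN2 attack on an alkyl halide by a tertiary amine. The substrate contains a five-membered ring. N5 is a member of that ring and carries an isopropyl group. It has three carbon substituents in the substrate and four in the product, where it bears a positive formal charge. C6 is the methylene carbon of the bromoethane, and Br9 appears in the products as bromide. One saddle point lies between these two sides. How high is it? What becomes of that height when the kind of energy changes, and what becomes of it when the zero of the count moves?

In what comes next, the scale is gas-phase electronic energy, from the separated molecules, save where noted. The structures and energies were obtained with the neural network potential OrbMol v2. For this step the calculation shows a 26.4 kcal/mol barrier, in electronic energy, above the separated molecules. The path was traced from one starting conformer.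

The next kind of energy is the free energy. In the treatment of low modes after Grimme, the entropy of each vibration lies between that of a harmonic oscillator and that of a free rotor, closer to the rotor the softer the vibration, while zero-point energy and enthalpy stay harmonic. The same saddle point then carries a 41.9 kcal/mol barrier, in free energy (low modes after Grimme, 1 atm and 298 K), above the separate molecules. On the scale of free energy, the barrier counted from the isolated molecules is 15.5 kcal/mol above its value in electronic energy.

Two partners offer a second zero beside the separate molecules: the pair held together in one minimum. Taken as the reference, that minimum gives a 30.6 kcal/mol barrier, in electronic energy, above the two partners' complex. The electronic barrier is 4.2 kcal/mol higher from the two partners' complex than from the isolated molecules. Free energy with the same reference gives a 33.7 kcal/mol barrier, in free energy, above the complex of both partners. The potential was built to copy ωB97M-V/def2-TZVPD.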